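`C1CC1[C:1]([CH:5]=[CH2:9])=[O:2].C1[CH:4]=[CH:3]1`

The carbonyl carbon C1 of the ketone `C1CC1[C:1]([CH:5]=[CH2:9])=[O:2]` carries a cyclopropyl group and a vinyl group, which consists of C5 and its terminal methylene carbon C9. In cyclopropene, `C1[CH:4]=[CH:3]1`, the alkene carbons C3 and C4 each bear one hydrogen and are both bonded to the methylene group that closes the three-membered ring. The product side is the single bicyclic molecule `C1CC1[C:1]1=[CH:5][CH2:9][C@H:4]2C[C@H:3]2[O:2]1`.

The step drawn here, read from left to right, is a hetero-Diels-Alder reaction of a heterodiene with an alkene.

The heterodiene is the four-atom chain O2, C1, C5 and C9, and the alkene is the C4-C3 double bond. Two bonds are new on the product side: C9-C4 joins the terminal methylene carbon to one alkene carbon, and O2-C3 joins the carbonyl oxygen to the other. A six-membered ring of O2, C1, C5, C9, C4 and C3 closes. C1-O2 drops to a single bond, C9-C5 drops to a single bond and C4-C3 drops to a single bond, while C5-C1 rises to a double bond. In the product, C1 bears the ring oxygen and the cyclopropyl group, and C9 is a methylene group between C5 and C4. The three-membered ring from cyclopropene shares C4 and C3 with the six-membered ring.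

Only the level of the energy changes: the geometries are those of B3LYP-D3(BJ)/def2-SVP; all energies are electronic energies in the gas phase; by reaction energy is meant the difference between the separate, relaxed molecules of the two sides. This step's reaction energy is -48.7 kcal/mol at B3LYP/def2-SVP and -54.5 kcal/mol at B3LYP-D3(BJ)/def2-SVP; the shift is -5.8 kcal/mol. In this class, with 174 steps counted, the shift has a median of -6.8 kcal/mol, eight of ten from -8.8 kcal/mol to -5.6 kcal/mol; this step is among those counted and lies inside that span. With a further step of this class in hand, the estimate of the reaction energy at B3LYP-D3(BJ)/def2-SVP is the value at B3LYP/def2-SVP less 6.8 kcal/mol, usually to within 2.0 kcal/mol, as far as that span reaches from the median; what the margin covers is the shift's spread among the counted steps, not the error of either level. On this step: -48.7 kcal/mol less 6.8 kcal/mol gives -55.5 kcal/mol; the calculation at B3LYP-D3(BJ)/def2-SVP has -54.5 kcal/mol, 1.0 kcal/mol away, inside the margin.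

How often such an estimate holds was counted on some computed cases of the class; for further cases it may hold less often.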